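Looking at the two molecules, the forecaster thought of a double hydrogen transfer: one molecule hands over two hydrogens and the carbonyl compound takes them up.

What the drawings show is simple. The reaction is `[O:7]=[CH2:8].O=C=[CH:6][CH3:3]>>[CH3:8][OH:7].O=C=[C:6]=[CH2:3]`, and partner A is `[CH3:3][CH:6]=C=O`, which bears H3, C3, H6 and C6, and partner B is `[CH2:8]=[O:7]`, which bears O7 and C8. H6 leaves C6 and goes to C8, so H6-C6 breaks and C8-H6 forms. H3 leaves the methyl carbon C3 and goes to the oxygen, so H3-C3 breaks and O7-H3 forms. C3-C6 rises to a double bond, and C8-O7 drops to a single bond. The products are `CO` and the cumulated chain `C=C=C=O`. The six reacting atoms close a ring at the transition state.

The forecaster reasoned that pulling two hydrogens off a ketene to build a still longer cumulated chain should cost a good deal of energy. It reasoned that the two new bonds to hydrogen in the alcohol would not pay this back. From that the forecaster concluded that the transition state should lie late and look like the products. The forecaster pictured both hydrogens as largely handed over at that point. H3-C3 was expected to be stretched considerably, and O7-H3 was expected to be close to its final length. For the barrier the forecaster argued that a ring transfer of two hydrogens would already be costly when nothing is lost in energy overall. It reasoned that the unfavourable balance of this case should push the barrier up further, and the guessed value was set accordingly.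

Now to the computed geometry, starting with the hydrogen that travels to oxygen. In partner A the methyl hydrogen starts from an H3-C3 distance of 1.10 Å at the reactant end of the path, and the optimised saddle point has an H3-C3 distance of 1.43 Å at the transition state. On this breaking bond, the forecast of 1.45 Å for H3-C3 is 0.02 Å longer than the calculated value and counts as a hit. On the receiving side the calculation finds an O7-H3 distance of 1.15 Å, on the way to an O7-H3 distance of 0.97 Å at the product end of the path. The blind forecast of 1.15 Å for O7-H3 at the transition state is exactly the calculated value and counts as a hit. The other hydrogen sits between its two carbons, with an H6-C6 distance of 1.38 Å and a C8-H6 distance of 1.31 Å.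

How far along is the whole exchange at that point? A word on the measures used: charges are IAO charges and bond orders are Wiberg bond orders in the IAO basis, at B3LYP-D3(BJ)/def2-SVP. Counted this way, H3-C3 stands at 62% of its change in bond order at the transition state, and O7-H3 stands at 60% of its change in bond order. For the second hydrogen, H6-C6 stands at 57% of its change in bond order, and C8-H6 stands at 54% of its change in bond order. Over the set, on average the four forming and breaking bonds stand at 58% of their change in bond order, and the structure shows a synchronicity of 0.97 at the transition state. As to where the saddle point lies along the way, the blind forecast that the transition state would be late does not hold: the saddle point is central.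

That leaves the height of the climb. The convention for the energies is this: barriers are counted from the separated molecules; unless something else is named they are given in electronic energy, in the gas phase, at ωB97M-V/def2-TZVP//B3LYP-D3(BJ)/def2-SVP. Bending the two molecules into the ring has a price on each side, and the electronic distortion energy of partner A at B3LYP-D3(BJ)/def2-SVP in the gas phase, 58.5 kcal/mol, is larger than that of partner B, 17.0 kcal/mol. Against this stands an electronic interaction energy of -27.4 kcal/mol between the two distorted partners at the transition state at B3LYP-D3(BJ)/def2-SVP in the gas phase. At the level of the geometry itself this comes out as a 48.2 kcal/mol barrier in electronic energy above the separated molecules at B3LYP-D3(BJ)/def2-SVP in the gas phase. The calculation with the bigger basis set gives a 58.2 kcal/mol barrier in electronic energy above the separated molecules at ωB97M-V/def2-TZVP//B3LYP-D3(BJ)/def2-SVP in the gas phase. Set against that number, the blind forecast of 55.0 kcal/mol for the barrier in electronic energy above the separated molecules at ωB97M-V/def2-TZVP//B3LYP-D3(BJ)/def2-SVP in the gas phase lies 3.2 kcal/mol under the calculated value.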